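The reaction as drawn is `C/[N:5]=[N+:3](\C)[N-:4]c1cccc(Cl)c1.C[C:1]#[CH:2]>>C[N:5]1[N:3](C)[N:4](c2cccc(Cl)c2)[C:1](C)=[CH:2]1`. The step drawn here, read from left to right, is a 1,3-dipolar cycloaddition of an azimine to an alkyne.

Start with what sits on the atoms that matter. The azimine `C/[N:5]=[N+:3](\C)[N-:4]c1cccc(Cl)c1` is a chain of three nitrogens, N5, N3 and N4. N5 carries a methyl group and is double-bonded to N3. N3, the middle nitrogen, carries a second methyl group and the formal positive charge. N4 carries the formal negative charge and a phenyl ring with a chlorine meta to the nitrogen; the rest of that ring carries hydrogens. N3 and N4 are joined by a single bond as drawn. The two ends of the chain are therefore N5 with its methyl group and N4 with its aryl ring.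

The alkyne `C[C:1]#[CH:2]` is propyne. C1 bears a methyl group, C2 bears a hydrogen, and a triple bond joins the two carbons.

Now read the labels across the arrow. Two bonds form, N5-C2 and N4-C1. The methyl-bearing nitrogen end joins the hydrogen-bearing alkyne carbon, and the aryl-bearing nitrogen end joins the methyl-bearing alkyne carbon. N5-N3 drops to a single bond. C2-C1 drops to a double bond. The product `C[N:5]1[N:3](C)[N:4](c2cccc(Cl)c2)[C:1](C)=[CH:2]1` is new in its five-membered ring of three adjacent nitrogens and two carbons, and the formal charges of the azimine are gone from it.

The geometries come from B3LYP-D3(BJ)/def2-SVP; the barriers, electronic energies in the gas phase, count from the separated molecules. The barrier of this step: 11.5 kcal/mol at B3LYP-D3(BJ)/def2-SVP; 16.2 kcal/mol at ωB97M-V/def2-TZVP; the move, +4.7 kcal/mol. The 255 steps of its class computed alike show +6.0 kcal/mol in the median for that change, eight of ten between +3.8 kcal/mol and +7.3 kcal/mol: this step lies inside that span. What to allow for on a next step of this class computed alike: 2.2 kcal/mol around the barrier at B3LYP-D3(BJ)/def2-SVP with the class's median added, as in eight of ten or more of these steps. For this step too the sum came within the allowance: 17.5 kcal/mol, 1.3 kcal/mol from its barrier at ωB97M-V/def2-TZVP.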